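In `COC(OC)[C@@:4]1(C)[CH2:3][O:1][C:9]1=O>>COC(OC)[C:4](C)=[CH2:3].O=[C:9]=[O:1]`, C4 carries a methyl group and a dimethoxymethyl group, C3 is a methylene carbon bonded to O1, and C9 carries the carbonyl oxygen. As drawn, from left to right, this step is a loss of carbon dioxide from a beta-lactone ([2+2] cycloreversion to an alkene). The reactant is a cyclic ester with a four-membered ring that runs from C4 through C3, O1 and C9 and back to C4. C4 bears no hydrogen and is drawn as a stereocentre. The dimethoxymethyl group is joined to C4 through a carbon that holds one hydrogen and two methoxy groups. O1 is the ring oxygen of the ester, with single bonds to C3 and C9. Two ring bonds break, C4-C9 and C3-O1, and these two share no atom. C4-C3 rises to a double bond. O1-C9 also rises to a double bond. The ring atoms leave as two molecules: C3 and C4 make up the alkene, with C3 as its methylene end, while C9, O1 and the carbonyl oxygen make up carbon dioxide. C4 carries no stereo mark in the alkene as drawn. Every structure stays as optimised in the gas phase; a solvent model changes the energy alone; the zero of every barrier is the reactant at its lowest located minimum; the level is B3LYP-D3(BJ)/def2-SVP throughout, and the kind of energy is electronic. The barrier of this step is 38.7 kcal/mol in the gas phase, 36.9 kcal/mol in a conductor-like polarizable continuum model of acetonitrile: a change of -1.8 kcal/mol. Looking at all 172 counted steps of this class, the barrier shifts by a median of -4.1 kcal/mol, in eight of ten steps by -6.8 kcal/mol to -0.6 kcal/mol; this step is one of the counted; it lies within that span. Turning to a further step of this class, the class's rule gives that step's barrier in the conductor-like model of acetonitrile as the one in the gas phase less 4.1 kcal/mol; the margin on that is 3.5 kcal/mol, the farthest that the span runs from its median; the margin takes up the spread of the shift: how near a continuum model comes to a real solvent is another matter; with 3.5 kcal/mol of margin on 4.1 kcal/mol, eight cases of ten share the sign of the shift, while its size runs from -6.8 kcal/mol to -0.6 kcal/mol. For the step at hand, 38.7 kcal/mol less 4.1 kcal/mol gives 34.6 kcal/mol; the barrier computed in the conductor-like model of acetonitrile is 36.9 kcal/mol; the gap, 2.3 kcal/mol, lies inside the margin; without the 4.1 kcal/mol of the rule the gap is 1.8 kcal/mol, the smaller of the two: here the 4.1 kcal/mol takes the estimate further off.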